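`O=c1o[c:8](-c2ccccc2)[cH:4][cH:2][cH:5]1.[CH:1]#[CH:3]`

Which bonds among C1, C3, C5 and C8 have to be made and broken is read from the reaction as drawn: `O=c1o[c:8](-c2ccccc2)[cH:4][cH:2][cH:5]1.[CH:1]#[CH:3]>>O=C1O[C@@:8]2(c3ccccc3)[CH:4]=[CH:2][C@@H:5]1[CH:1]=[CH:3]2`. As drawn, from left to right, this step is a Diels-Alder reaction of a 2-pyrone with an alkyne. On the left stand two molecules. One is the pyrone, a six-membered ring of five carbons and one oxygen, with a carbonyl group on one ring carbon next to that oxygen and a phenyl group on the other. The second is ethyne, in which C1 and C3 are joined by a triple bond and each carries one hydrogen. On the right stands one molecule, a bicyclic lactone whose two bridgehead carbons are joined by three bridges of two atoms each. Two bonds form: C5-C1 and C8-C3. No bond is cut outright; the other changes are changes of bond order. Drawn with alternating bonds, the pyrone ring has double bonds at C4-C8 and C5-C2 and a single bond at C2-C4. C4-C8 drops to a single bond, C5-C2 drops to a single bond, and C2-C4 rises to a double bond. C1-C3 goes from a triple to a double bond. C8 bears the phenyl group and the ring oxygen, and C5 bears one hydrogen and the carbonyl carbon. These two atoms are the bridgeheads of the product, each with four single bonds. The bridges between them are C2-C4, C1-C3 and the ester link of ring oxygen and carbonyl carbon. The geometries, the harmonic frequencies and the energies all come from one level, B3LYP-D3(BJ)/def2-SVP in the gas phase; throughout this class two molecules become one; the two reaction energies told here are taken between the separate, relaxed molecules of the two sides, as the product side's energy less the reactant side's; free energies are for ideal gases at 298.15 K, each species at 1 atm. This step's reaction energy is -32.6 kcal/mol in electronic energy and -16.5 kcal/mol in free energy: a correction of +16.1 kcal/mol. By itself the entropy term is +13.4 kcal/mol: of two molecules' translation and rotation only one molecule's is left in the product; beside the entropy term stands +2.7 kcal/mol of zero-point energy and thermal enthalpy. Whatever the class, over 22,021 computed steps in which two molecules become one, the largest with 28 non-hydrogen atoms, the median of the corrections is +18.1 kcal/mol and four in five fall between +16.1 kcal/mol and +19.7 kcal/mol; without a class to go by, the estimate is the electronic reaction energy plus 18.1 kcal/mol, give or take 2.0 kcal/mol. The margin is too narrow for some kinds of joining, though, whose correction is only about 15 kcal/mol. +18.1 kcal/mol is the median correction of 389 counted steps of this one class; four in five of them lie from +16.6 kcal/mol to +18.9 kcal/mol; this step's own correction lies under that range. To estimate the reaction energy in free energy of a further step of this class, add 18.1 kcal/mol to its electronic reaction energy and allow 1.5 kcal/mol (how far that range reaches from its median); neither margin says how accurate a reaction energy is at this level: each measures the spread of the correction. This step by the coarser rule: -14.5 kcal/mol, against -16.5 kcal/mol from the calculation, a gap of 2.0 kcal/mol, inside that rule's margin of 2.0 kcal/mol. The class's rule on this step: -32.6 kcal/mol plus 18.1 kcal/mol gives -14.5 kcal/mol, 2.0 kcal/mol from the computed -16.5 kcal/mol, outside the class's margin of 1.5 kcal/mol; the two estimates are equally close.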